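Take the step as drawn, `O[CH:1](O)[OH:2].C[C:9](O)=[O:4]>>O[C:1](O)=[O:2].C[CH:9](O)[OH:4]`: which bonds have to be made and broken? The class of this step gathers steps that start from two molecules, drawn from a public data set and recomputed alike, in each of which, as here, a carbon-hydrogen bond forms, a hydrogen-oxygen bond forms, a carbon-hydrogen bond breaks, a hydrogen-oxygen bond breaks, a carbon-oxygen single bond becomes a double bond and a carbon-oxygen double bond becomes a single bond. Of a structure only the changing bonds, and which of them have an atom in common, decide on membership; 9 non-hydrogen atoms is the largest member's size. Here you make H1-C9 and H2-O4, and you break C1-H1 and O2-H2. C1-O2 rises to a double bond, and C9-O4 drops to a single bond. Who are the partners? Methanetriol, `O[CH:1](O)[OH:2]`, is the molecule that gives up H1 and H2: its C1 carries H1 and three hydroxyl groups, one of which is O2-H2. Acetic acid, `C[C:9](=[O:4])O`, is the molecule that receives them, at C9 and at its carbonyl oxygen O4. What else sits on the reacting atoms? You find two further hydroxyl groups on C1, and a methyl group and a hydroxyl group on C9. How do the changing bonds connect? Follow them round and the path closes: at the saddle point the reacting atoms form a ring of six atoms, namely C1, H1, C9, O4, H2 and O2. And what do you hold at the end? You hold carbonic acid, `[O:2]=[C:1](O)O`, with O2 as a new carbonyl oxygen on C1, and ethane-1,1-diol, `C[CH:9](O)[OH:4]`, in which C9 now bears the former H1 and two hydroxyl groups. Counted from the separated molecules: electronic energies, gas phase, geometries from B3LYP-D3(BJ)/def2-SVP throughout. +0.5 kcal/mol: by so much this step's barrier moves from M06-2X/def2-TZVP, 35.3 kcal/mol, to ωB97M-V/def2-TZVP, 35.8 kcal/mol. Among the 30 steps of its class computed alike the median move is +1.1 kcal/mol; between +0.3 kcal/mol and +1.7 kcal/mol lie eight of ten: this step lies inside that span. For a next step computed alike expect the barrier at ωB97M-V/def2-TZVP within 0.8 kcal/mol of its barrier at M06-2X/def2-TZVP plus the class's median: the sum lay that near in eight of ten or more of the steps counted. With nothing added this step's barrier at M06-2X/def2-TZVP lies 0.5 kcal/mol from the one at ωB97M-V/def2-TZVP; the class's median brings it to 36.4 kcal/mol, which is 0.6 kcal/mol off: within the allowance; here the barrier at M06-2X/def2-TZVP taken as it is lies nearer than the sum. This step belongs to the 30 steps counted.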